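`Clc1ccc([N:6]=[N+:9]=[N-:5])cc1.CCO[C:2]#[CH:3]`

Bonds to make: N5 and N6 of `Clc1ccc([N:6]=[N+:9]=[N-:5])cc1` each need a new bond to one of the two alkyne carbons, C2 and C3, of `CCO[C:2]#[CH:3]`. Bonds to break: none is drawn as breaking outright. What changes in place is C2-C3, a triple bond at the start and a ring bond at the end, and the nitrogen chain N6, N9, N5, which carries formal charges on N9 and N5 at the start and none in the product. Who carries what: C2 has the ethoxy group, C3 has a hydrogen, N6 has the chlorophenyl ring, N5 is the bare terminal nitrogen, and N9 stands in the middle of the chain.

There are two ways to pair these atoms. One is `Clc1ccc([N:6]=[N+:9]=[N-:5])cc1.CCO[C:2]#[CH:3]>>CCO[c:2]1[n:5][n:9][n:6](-c2ccc(Cl)cc2)[cH:3]1`, where N6-C3 and N5-C2 form: the substituted carbon at terminal nitrogen path. The other is `Clc1ccc([N:6]=[N+:9]=[N-:5])cc1.CCO[C:2]#[CH:3]>>CCO[c:2]1[n:6](-c2ccc(Cl)cc2)[n:9][n:5][cH:3]1`, where N6-C2 and N5-C3 form: the substituted carbon at substituted nitrogen path. Each product ring has five atoms, namely C2, C3, N5, N9 and N6. With N5-C2 in the ring, C3 stands between the two substituted ring atoms C2 and N6. With N6-C2 in the ring, those two atoms are direct neighbours.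

Conventions for the bonds: bond orders are Wiberg bond orders in the IAO basis, at B3LYP-D3(BJ)/def2-SVP.

Open questions for each pairing. How far have the two new bonds come at the transition state? Does one of them run ahead of the other? How high is each barrier, and which pairing has the lower one?

Start with the pairing of C2 to the terminal nitrogen. At its saddle point, N6-C3 has covered 22% of the way to its product bond order at the transition state of the substituted carbon at terminal nitrogen path, and N5-C2 has covered 20% of the way to its product bond order. Which of the two has come further? N6-C3 and N5-C2 are about equally far along at the transition state of the substituted carbon at terminal nitrogen path.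

Now the pairing of C2 to the nitrogen with the ring on it. The reacting atoms of this path form a ring of five atoms at its transition state. Here N6-C2 has covered 20% of the way to its product bond order at the transition state of the substituted carbon at substituted nitrogen path, and N5-C3 has covered 22% of the way to its product bond order. Same question for this pair of bonds. N5-C3 and N6-C2 are about equally far along at the transition state of the substituted carbon at substituted nitrogen path.

Next, how high. Here the level is ωB97M-V/def2-TZVP//B3LYP-D3(BJ)/def2-SVP in the gas phase, energies are told in electronic energy and a barrier is measured from the separated molecules, save where something else is named. Setting the two saddle points side by side, from the substituted carbon at substituted nitrogen path to the substituted carbon at terminal nitrogen path the barrier in electronic energy above the separated molecules at ωB97M-V/def2-TZVP//B3LYP-D3(BJ)/def2-SVP in the gas phase goes up by 3.9 kcal/mol, from 18.4 kcal/mol to 22.3 kcal/mol. For the verdict, the substituted carbon at substituted nitrogen path is favoured over the substituted carbon at terminal nitrogen path, of the paths computed.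

What sets the two transition states apart? Start with the bonds in the making: the two paths are about the same in the mean share of their change in bond order that the two forming bonds have made and the synchronicity, all at the transition state. And where on the path do they stand? In the calculation, the transition state is early in both paths.

The two ends of the paths are different rings, with the ethoxy group and the chlorophenyl ring placed differently. What do the two products come to, then? The reaction energy in electronic energy between the separate, relaxed molecules of the two sides at ωB97M-V/def2-TZVP//B3LYP-D3(BJ)/def2-SVP in the gas phase on the substituted carbon at substituted nitrogen path, -77.8 kcal/mol, is higher than that on the substituted carbon at terminal nitrogen path, -79.1 kcal/mol.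

One last entry for these notes, on the barriers at the method of the geometries: the barrier in electronic energy above the separated molecules at B3LYP-D3(BJ)/def2-SVP in the gas phase on the substituted carbon at terminal nitrogen path, 15.4 kcal/mol, is higher than that on the substituted carbon at substituted nitrogen path, 12.4 kcal/mol.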